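What can be read off the structures as drawn? Start from the drawing, `C[Se@:2](=[O:6])[CH2:1][CH2:9]c1ccccn1>>C[Se:2][OH:6].c1ccc([CH:9]=[CH2:1])nc1`, and ask what sits where. Se2 carries a methyl group and the oxygen O6, and it is joined to the methylene carbon C1. The neighbouring carbon C9 bears H9 and a pyridine ring, attached through the ring carbon beside nitrogen. The step drawn here, read from left to right, is a selenoxide syn elimination.

Which bonds have to change? H9-O6 forms, while H9-C9 breaks and C1-Se2 breaks. C9-C1 rises to a double bond and Se2-O6 drops to a single bond. How far each has come needs a defined measure, and here the charges are IAO charges and the bond orders are of Wiberg's kind, in the IAO basis, at B3LYP-D3(BJ)/def2-SVP.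

What could be foreseen from the drawing alone? One would expect the selenium-oxygen unit to be a good internal base and the carbon-selenium bond to be long and weak. The forecaster reasoned that the pyridine ring should stabilise charge building at C9 and should conjugate with the forming double bond. Both effects would lower the barrier. The forecaster pictured H9 between C9 and O6 at the transition state. It reasoned that the shorter equilibrium oxygen-hydrogen bond would leave H9-O6 less formed at a given distance. The forecaster concluded that the breaking H9-C9 would be further along than the forming H9-O6.

What does the saddle point look like? The reacting atoms form a ring of five atoms. The optimised structure has H9-O6 at 1.26 Å and H9-C9 at 1.36 Å and C1-Se2 at 2.32 Å at the transition state. On the oxygen side, the forecast of 1.28 Å for H9-O6 is 0.02 Å longer than the calculated value and counts as a hit. The forecast of 1.30 Å for H9-C9 is 0.06 Å shorter than the calculated value and counts as a hit.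

Are distances enough? Each needs its starting value. The reactant has H9-C9 measuring 1.11 Å at the reactant end of the path and C1-Se2 measuring 2.02 Å.

How far has each bond come in order? H9-O6 stands at 50% of its change in bond order at the transition state, and H9-C9 stands at 52% of its change in bond order. The blind forecast that H9-C9 would be further along than H9-O6 at the transition state does not hold: H9-C9 and H9-O6 are about equally far along at the transition state. And the bond to selenium? C1-Se2 stands at 31% of its change in bond order at the transition state, and at the transition state, H9-C9 is further along than C1-Se2.

What moves along the reaction coordinate? The calculation has a single imaginary frequency of 1243i cm-1, and of the stretching of the three forming and breaking bonds in the imaginary mode, C1-Se2 makes up 0%. Along the path H9-C9 and H9-O6 change together.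

Where does the saddle point lie overall? The three forming and breaking bonds have made 44% of their change in bond order on average at the transition state, and the transition state is central. The path has a single stage.

How high is the climb? The terms need fixing: what follows is electronic energy at ωB97M-V/def2-TZVP on geometries from B3LYP-D3(BJ)/def2-SVP in the gas phase wherever nothing else is named, with each barrier counted from the reactant at its lowest located minimum. The calculation arrives at a barrier of 21.7 kcal/mol in electronic energy above the reactant at its lowest located minimum at ωB97M-V/def2-TZVP//B3LYP-D3(BJ)/def2-SVP in the gas phase. The blind forecast of 17.0 kcal/mol for the barrier in electronic energy above the reactant at its lowest located minimum at ωB97M-V/def2-TZVP//B3LYP-D3(BJ)/def2-SVP in the gas phase lies 4.7 kcal/mol under the calculated value.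

And where does the step end? It closes with a reaction energy in electronic energy between the separate, relaxed molecules of the two sides at ωB97M-V/def2-TZVP//B3LYP-D3(BJ)/def2-SVP in the gas phase that comes to 2.0 kcal/mol.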